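Which groups sit on the reacting atoms in `[N-:5]=[N+:2]=[O:6].c1ccc(C[C:4]#[CH:3])nc1>>c1ccc(C[c:4]2[o:6][n:2][n:5][cH:3]2)nc1`? C4 carries a methylene group, and that methylene joins the pyridine ring at the ring carbon next to the ring nitrogen. C3 carries one hydrogen. O6 and N5 carry no group at all.

As drawn, from left to right, this step is a 1,3-dipolar cycloaddition of nitrous oxide to an alkyne.

What is each molecule? On the left, nitrous oxide is a chain of three atoms, N5, N2 and O6, drawn with a formal negative charge on N5 and a formal positive charge on N2. Its partner is a terminal alkyne, with C3 at the end of the triple bond. On the right stands a single molecule with no formal charges: a five-membered ring of two carbons, two nitrogens and one oxygen, linked through the methylene to the pyridine ring.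

Which bonds are new on the product side? O6-C4 forms, N5-C3 forms, and these two bonds close the ring.

Which bonds are gone? The product side has lost the triple bond between C4 and C3 and the double bond between O6 and N2; each of these atom pairs stands there as a pair of ring neighbours.

The two levels differ in how the energy is computed, not in the structures: the geometries are those of B3LYP-D3(BJ)/def2-SVP; all energies are electronic energies in the gas phase; reaction energies are differences between the separate, relaxed molecules of the two sides. This step's reaction energy is -42.1 kcal/mol at B3LYP/def2-SVP and -46.1 kcal/mol at B3LYP-D3(BJ)/def2-SVP, a shift of -4.0 kcal/mol. In this class, with 119 steps counted, the shift has its median at -4.3 kcal/mol; -6.0 kcal/mol to -3.9 kcal/mol holds eight of ten; this step, one of those counted, lies inside that span. With a further step of this class in hand, its reaction energy at B3LYP/def2-SVP less 4.3 kcal/mol stands for the one at B3LYP-D3(BJ)/def2-SVP; 1.7 kcal/mol is the margin, that span's farthest reach from its median; the margin tells how well the one level can stand in for the other in this class, not how accurate either is. This step by the rule: -42.1 kcal/mol less 4.3 kcal/mol comes to -46.4 kcal/mol, against -46.1 kcal/mol at B3LYP-D3(BJ)/def2-SVP; the two values lie 0.3 kcal/mol apart, inside the margin; the rule aside, 4.0 kcal/mol separates the value at B3LYP/def2-SVP from the value at B3LYP-D3(BJ)/def2-SVP.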